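`Cc1ccc(/[N:8]=[CH:2]/[C:9](C)=[N+:5]=[N-:7])cc1`

What has to happen to N8-N7, N8-C2, C2-C9 and N5-N7 in `Cc1ccc(/[N:8]=[CH:2]/[C:9](C)=[N+:5]=[N-:7])cc1>>Cc1ccc(-[n:8]2[cH:2][c:9](C)[n:5][n:7]2)cc1`? N8-N7 is the one bond that has to be made: on the left these two nitrogens are joined to each other by no bond at all. N8 carries the methylphenyl ring on both sides of the arrow. C2 keeps its hydrogen, and C9 keeps its methyl group. Nothing has to be broken outright, for the chain N8, C2, C9, N5, N7 stays linked from one end to the other. What is undone is subtler. N8-C2, C9-N5 and N5-N7 are drawn double on the left and stand as ring bonds on the right, while C2-C9 is drawn single on the left and stands as a ring bond on the right. The left side has a formal plus on N5 and a formal minus on N7, and the right side has no formal charges. The ring drawn on the right has five atoms.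

As drawn, from left to right, this step is a ring closure of an alpha-diazoimine to a 1,2,3-triazole.

A drawing of the two ends leaves the road between them open, and a careful reader takes nothing about that road on trust. What has to be known? Where on the path does the transition state lie, how high is it, and how many stages does the path have?

Every answer from here on comes from the calculation, and each number needs its convention: barriers are counted from the minimum at the reactant end of the path; unless something else is named they are given in electronic energy, in the gas phase, at B3LYP-D3(BJ)/def2-SVP. Likewise, by bond order is meant the Wiberg bond order in the IAO basis, by charge the IAO charge.

The pair to look at is N8 and N7, the two atoms that have to find each other.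

At 25% of the stretch of the path in which the bonds change the electronic energy at B3LYP-D3(BJ)/def2-SVP in the gas phase is 6.6 kcal/mol above the minimum at the reactant end of the path, with N8-N7 at 2.34 Å (bond order 0.27).

Is this the saddle point itself, or only a place close to it? That has to be located and not taken for granted.

The transition state comes at 28% of the stretch of the path in which the bonds change.

How is that place to be judged against the bonds? The measure has to be the progress of the bond changes themselves.

Judged by how far the bond changes have come, the transition state is early.

Next comes the question of height, and a sceptic wants it from two methods. The reactant faces a barrier of 6.6 kcal/mol in electronic energy above the minimum at the reactant end of the path at B3LYP-D3(BJ)/def2-SVP in the gas phase, and beside it stands a barrier of 8.8 kcal/mol in electronic energy above the minimum at the reactant end of the path at ωB97M-V/def2-TZVP//B3LYP-D3(BJ)/def2-SVP in the gas phase.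

One saddle point is one obstacle, yet the path as a whole still has to be asked about: how many stages does it hold?

The path has a single stage.

The eye goes back to the same pair of atoms, N8 and N7, at a place further along the stretch.

At 49% of the stretch of the path in which the bonds change the electronic energy at B3LYP-D3(BJ)/def2-SVP in the gas phase is 5.6 kcal/mol above the minimum at the reactant end of the path, with N8-N7 at 2.06 Å (bond order 0.48). At 49% of that stretch the path is not yet at its end: the energy there lies 27.1 kcal/mol above the minimum at the product end of the path. The calculation gives a reaction energy in electronic energy between the minima at the two ends of the path at B3LYP-D3(BJ)/def2-SVP in the gas phase that comes to -21.5 kcal/mol.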